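Look at the drawing with me: `N#CC[C:5]#[N+:9][N-:10][C:3]1=[C:7]([CH3:1])CCCC1>>N#CC/[CH:5]=[N:9]/[N:10]=[C:3]1/CCCC[C:7]1=[CH2:1]`. What sits at the reacting atoms? C5 carries a cyanomethyl group and is the carbon end of the dipole, in which N9 bears the positive formal charge and N10 the negative one. N10 stands on C3, and C3 has a double bond to C7. Both of these carbons belong to a ring of six carbons. C7 carries the methyl carbon C1, and H1 is one of the three hydrogens on C1. The step drawn here, read from left to right, is a [1,6] shift of hydrogen from a methyl group, cis to the dipole on the far carbon of the vinyl group, to the nitrile carbon of an N-vinyl nitrile imine, giving an azine. This shift is one of two rival steps of this nitrile imine, and this calculation does not show it to beat the other, ring closure to a 4H-pyrazole. Which bonds change? H1-C1 breaks and H1-C5 forms. C1-C7 rises to a double bond, C3-N10 rises to a double bond, C5-N9 drops from a triple to a double bond, and C7-C3 drops to a single bond. What is new in the product, `[CH2:1]=[C:7]1CCCC/[C:3]1=[N:10]/[N:9]=[CH:5]/CC#N`? C5 now bears the former H1, C1 is a methylene end on C7, and the formal charges on N9 and N10 are gone. Geometries from B3LYP-D3(BJ)/def2-SVP; on them electronic energies in the gas phase, barriers from the reactant at its lowest located minimum. Between M06-2X/def2-TZVP and ωB97M-V/def2-TZVP this step's barrier moves by -1.8 kcal/mol: from 28.7 kcal/mol to 26.9 kcal/mol. The median move among 99 steps of its class computed alike is -1.9 kcal/mol; the middle eight tenths reach from -3.8 kcal/mol to -1.4 kcal/mol: this step lies inside that span. For a next step computed alike, put the ωB97M-V/def2-TZVP barrier at the M06-2X/def2-TZVP barrier plus the class's median, allowance 1.9 kcal/mol: eight of ten or more of the counted steps lay inside. This step's own barriers, 28.7 kcal/mol at M06-2X/def2-TZVP and 26.9 kcal/mol at ωB97M-V/def2-TZVP, differ by 1.8 kcal/mol; the sum with the median is 26.8 kcal/mol, 0.1 kcal/mol the distance left: within the allowance. This step is one of the 99 steps counted.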